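`[N-:1]=[N+:2]=[O:4].CCC[C:7]1=[CH:3]CCC1`

Let us start with what is on the board. C7 carries the propyl group and no hydrogen; its neighbour C3 carries one hydrogen. C7 and C3 share the double bond of a five-membered carbon ring. On the other molecule, N1 and O4 are the two ends of a three-atom chain with N2 in the middle. Here is the step as drawn: `[N-:1]=[N+:2]=[O:4].CCC[C:7]1=[CH:3]CCC1>>CCC[C@@:7]12CCC[C@@H:3]1[N:1]=[N:2][O:4]2`.

As drawn, from left to right, this step is a 1,3-dipolar cycloaddition of nitrous oxide to an alkene.

Reading across, O4-C7 forms and N1-C3 forms, and the new ring holds five atoms: C7, C3, N1, N2 and O4. C7-C3 drops to a single bond, and O4-N2 drops to a single bond.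

What might a forecaster say from these drawings alone? The forecaster reasoned that the linear chain would resist the bending needed for bond formation. It judged that the alkene would offer no strong polarization to help. It concluded that the dipole would be a reluctant one. The forecaster reasoned that two new sigma bonds in place of two pi bonds should bring a gain. It expected the lost delocalization of the dipole, the weak nitrogen-oxygen single bond and the fused ring to give part of that gain back. It concluded that the step should still run downhill.

Now we want a height for this climb. The setting, unless another is named: electronic energy, ωB97M-V/def2-TZVP//B3LYP-D3(BJ)/def2-SVP, the gas phase, with a barrier measured from the separated molecules. Over the saddle point we find a 26.1 kcal/mol barrier at ωB97M-V/def2-TZVP//B3LYP-D3(BJ)/def2-SVP in the gas phase, in electronic energy, above the separated molecules. The blind forecast of 29.0 kcal/mol for the barrier in electronic energy above the separated molecules at ωB97M-V/def2-TZVP//B3LYP-D3(BJ)/def2-SVP in the gas phase proved 2.9 kcal/mol too high.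

Next we keep the same geometries and change only the method. The barrier in electronic energy above the separated molecules in the gas phase, always with the saddle point and the minima on both sides as optimised at B3LYP-D3(BJ)/def2-SVP, comes to 20.5 kcal/mol at B3LYP-D3(BJ)/def2-SVP, 23.8 kcal/mol at M06-2X/6-31G(d), 29.2 kcal/mol at M06-2X/def2-TZVP, 24.0 kcal/mol at PBE0-D3(BJ)/def2-TZVP and 26.1 kcal/mol at ωB97M-V/def2-TZVP.

Let us take the shifts one at a time. Set against B3LYP-D3(BJ)/def2-SVP, M06-2X/6-31G(d)//B3LYP-D3(BJ)/def2-SVP raises the barrier, counted from the separated molecules, by 3.3 kcal/mol; both barriers are in electronic energy in the gas phase. The same functional on the other basis set comes next. Set against B3LYP-D3(BJ)/def2-SVP, M06-2X/def2-TZVP//B3LYP-D3(BJ)/def2-SVP raises the barrier, counted from the separated molecules, by 8.7 kcal/mol; both barriers are in electronic energy in the gas phase. Another functional closes this comparison. Set against B3LYP-D3(BJ)/def2-SVP, PBE0-D3(BJ)/def2-TZVP//B3LYP-D3(BJ)/def2-SVP raises the barrier, counted from the separated molecules, by 3.5 kcal/mol; both barriers are in electronic energy in the gas phase.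

Last we turn to the surroundings. At B3LYP-D3(BJ)/def2-SVP, in electronic energy, a conductor-like polarizable continuum model of acetonitrile in place of the gas phase moves the barrier, counted from the separated molecules, by 0.4 kcal/mol: the two values count as about the same. We keep the solvent and swap the continuum model. At B3LYP-D3(BJ)/def2-SVP, in electronic energy, the SMD (solvation model based on density) continuum model of acetonitrile in place of the gas phase lowers the barrier, counted from the separated molecules, by 1.4 kcal/mol. Now we take the second solvent, with the two models in the same order. At B3LYP-D3(BJ)/def2-SVP, in electronic energy, a conductor-like polarizable continuum model of toluene in place of the gas phase moves the barrier, counted from the separated molecules, by 0.2 kcal/mol: the two values count as about the same. The other model comes next. At B3LYP-D3(BJ)/def2-SVP, in electronic energy, the SMD (solvation model based on density) continuum model of toluene in place of the gas phase moves the barrier, counted from the separated molecules, by 0.5 kcal/mol: the two values count as about the same.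

That leaves the question of where the step leads. The path ends with a reaction energy of -7.6 kcal/mol at B3LYP-D3(BJ)/def2-SVP in the gas phase, in electronic energy, between the minima at the two ends of the path. The path also carries a reaction energy of -13.8 kcal/mol at ωB97M-V/def2-TZVP//B3LYP-D3(BJ)/def2-SVP in the gas phase, in electronic energy, between the minima at the two ends of the path. The two sides give a reaction energy of -17.7 kcal/mol at ωB97M-V/def2-TZVP//B3LYP-D3(BJ)/def2-SVP in the gas phase, in electronic energy, between the separate, relaxed molecules of the two sides. The blind forecast of -11.0 kcal/mol for the reaction energy in electronic energy between the separate, relaxed molecules of the two sides at ωB97M-V/def2-TZVP//B3LYP-D3(BJ)/def2-SVP in the gas phase proved 6.7 kcal/mol too high.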